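`C[C:1](=[CH2:6])[C:4](F)=[CH2:8].C1CC1[CH:7]=[O:5]>>C[C:1]1=[C:4](F)[CH2:8][C@H:7](C2CC2)[O:5][CH2:6]1` Of the two methylene ends of the diene and the carbonyl carbon and oxygen of the aldehyde, whose charge changes most toward the positive side on the way to the transition state?

As drawn, a diene bearing a methyl group and a fluorine atom on its two inner carbons meets an aldehyde whose carbonyl carbon carries a cyclopropyl ring. Two bonds form, C8-C7 and C6-O5, and a six-membered ring with one oxygen atom results. The diene is `C[C:1](=[CH2:6])[C:4](F)=[CH2:8]`, the aldehyde `C1CC1[CH:7]=[O:5]` and the ring ether `C[C:1]1=[C:4](F)[CH2:8][C@H:7](C2CC2)[O:5][CH2:6]1`. For the diene and the aldehyde, the reactant end of the path is one complex in which the two partners lie side by side.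

The IAO charges on the labelled atoms, at B3LYP-D3(BJ)/def2-SVP, in e, each at the reactant end of the path, at the transition state and at the product end: C8 -0.35, -0.33, -0.28; C4 0.29, 0.33, 0.26; C1 0.00, -0.06, -0.07; C6 -0.29, -0.13, -0.03; C7 0.27, 0.17, 0.10; O5 -0.40, -0.46, -0.40. In the calculation on the way to the transition state C6 has become more positive by 0.16 e: the largest such shift among the labelled atoms. C6 is the methylene end of the diene on the side of the methyl-bearing carbon C1, and it is the carbon that becomes bonded to the carbonyl oxygen O5 in the ring ether. By the transition state about half of the shift in charge on the labelled atoms has taken place.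

Again reactant end, transition state, product end of the path: the Wiberg orders (IAO basis, at B3LYP-D3(BJ)/def2-SVP) of the bonds that change: C8-C7 0.00, 0.49, 0.98; C6-O5 0.01, 0.36, 0.98; C4-C1 1.04, 1.34, 1.78; C8-C4 1.85, 1.35, 1.02; C1-C6 1.87, 1.46, 1.00; C7-O5 1.87, 1.41, 0.94. Over the bonds that form or break (C8-C7 and C6-O5), and not over those that only change their order, the synchronicity at the transition state comes to 0.84; at 1 all of them would have gone through the same share of their change in bond order. C8-C7 joins the methylene end next to the fluorine-bearing carbon to the carbonyl carbon, and C6-O5 joins the other methylene end to the carbonyl oxygen. At the transition state the reacting atoms form a ring of six atoms, in the endo arrangement. Reactant end of the path, transition state, product end: in that order, the sum of the Wiberg orders of the changing bonds that end at one atom: C6 (C6-O5 and C1-C6): 1.88, 1.82, 1.98, the transition state's neither the lowest nor the highest of the three by as much as 0.10. For the closure of C8-C7 and C6-O5 the computed profile shows a 27.9 kcal/mol barrier in electronic energy above the separated molecules at ωB97M-V/def2-TZVP//B3LYP-D3(BJ)/def2-SVP in the gas phase.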